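`CC(C)/[CH:4]=[S+:1]/[O-:8].CS(=O)(=O)[C:3](C)=[CH2:2]`

What does trading the formyl group on C3 for a methylsulfonyl group do to the barrier of this ring formation, and where at the transition state does the trade show?

Write the pair out. Both members start from the same partner, `CC(C)/[CH:4]=[S+:1]/[O-:8]`: an isopropyl group on C4, C4 doubly bonded to S1, and O8 on S1. The methylsulfonyl member brings `C=C(C)S(C)(=O)=O`, and the formyl member brings `C=C(C)C=O`. With labels, the methylsulfonyl reaction is `CC(C)/[CH:4]=[S+:1]/[O-:8].CS(=O)(=O)[C:3](C)=[CH2:2]>>CC(C)[C@H:4]1[S:1][O:8][CH2:2][C@:3]1(C)S(C)(=O)=O`, and the formyl one is `CC(C)/[CH:4]=[S+:1]/[O-:8].C[C:3](C=O)=[CH2:2]>>CC(C)[C@@H:4]1[S:1][O:8][CH2:2][C@@:3]1(C)C=O`. Two bonds form, C4-C3 and O8-C2, and they close a ring of five atoms: C4, S1, O8, C2, C3. C3-C2 drops to a single bond, and C4-S1 drops to a single bond as well.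

In each alkene, C2 is the methylene end, and C3 carries a methyl group and the group that varies. The change sits directly on an atom that gains a bond, right next to C2, the other alkene carbon that gains one. Nothing else differs between the two reactions.

Open questions for these notes. How high is each barrier? How long is C4-C3 at each transition state, and how long is O8-C2? What charge sits on C3 and on C2? Where does each step end?

Convention for the energies: unless something else is named, an energy here is an electronic energy at ωB97M-V/def2-TZVP on geometries from B3LYP-D3(BJ)/def2-SVP in the gas phase, and a barrier is counted from the separated molecules. In the calculation, going from the formyl member to the methylsulfonyl member lowers the barrier in electronic energy above the separated molecules at ωB97M-V/def2-TZVP//B3LYP-D3(BJ)/def2-SVP in the gas phase by 1.6 kcal/mol, from 17.3 kcal/mol to 15.7 kcal/mol.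

Now the two transition states. In each, the reacting atoms form a ring of five atoms, exo in both, with s-trans added for the formyl member. Convention for the charges: by bond order is meant the Wiberg bond order in the IAO basis, by charge the IAO charge, at B3LYP-D3(BJ)/def2-SVP. On where the saddle points sit along the path, the transition state is early in both members.

The group stands on C3. The bond to ask about next is C4-C3. In the optimised structures, C4-C3 at the transition state of the methylsulfonyl member, 2.37 Å, is shorter than that bond at the transition state of the formyl member, 2.45 Å.

Then the other new bond, O8-C2, which ends on the neighbour of C3. The methylsulfonyl member has O8-C2 at 1.91 Å at the transition state of the methylsulfonyl member, and the formyl member has O8-C2 at 1.88 Å at the transition state of the formyl member.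

Charges next, starting at the carbon that carries the group. Here the charge on C3 at the transition state of the methylsulfonyl member, -0.30 e, is more negative than that at the transition state of the formyl member, -0.09 e. Next door, the charge on C2 at the transition state of the methylsulfonyl member, -0.16 e, is more negative than that at the transition state of the formyl member, -0.13 e. That leaves the atoms from the shared partner: the two members are about the same in the charge on C4 and the charge on O8, all at the transition state.

The computed end point is the closed ring, where the reaction energy in electronic energy between the separate, relaxed molecules of the two sides at ωB97M-V/def2-TZVP//B3LYP-D3(BJ)/def2-SVP in the gas phase for the methylsulfonyl member, -34.4 kcal/mol, is lower than that for the formyl member, -29.3 kcal/mol.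

A second pair of barriers comes with the calculation: the barrier in electronic energy above the separated molecules at B3LYP-D3(BJ)/def2-SVP in the gas phase for the formyl member, 4.7 kcal/mol, is higher than that for the methylsulfonyl member, 1.1 kcal/mol.

And the C4-C3 distance at the transition state, set beside the barrier?

In this pair the lower barrier in electronic energy above the separated molecules at ωB97M-V/def2-TZVP//B3LYP-D3(BJ)/def2-SVP in the gas phase goes with the shorter C4-C3 distance at the transition state.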